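Whoever forecasts this step blind can see the drawn structures and the bonds that change, and can see no energy, no length and no charge. The comparison discussed here concerns this one step alone, and the drawing is its starting point. The reaction is `CO[C:9](=[CH2:1])/[CH:6]=[CH:3]/C.CC(=O)[C:7]#[CH:5]>>CO[C:9]1=[CH:6][C@H:3](C)[C:7](C(C)=O)=[CH:5][CH2:1]1`.

The step drawn here, read from left to right, is a Diels-Alder reaction with an alkyne as the dienophile.

Turning an acyl group about its bond to the alkyne carbon can give more than one saddle point, and only one of them is given here, so its barrier is not shown to be the lowest; in a check of twelve reactions of ester and ketone alkynes (b3lyp-d3bj with def2-svp, three starts each, one group turned) two or three were found, the next about as high as the lowest on ten.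

Here partner A is `[CH2:1]=[C:9](/[CH:6]=[CH:3]/C)OC`, which bears C1, C3, C6 and C9, and partner B is `[CH:5]#[C:7]C(C)=O`, which bears C5 and C7. In the drawing, a methoxy group sits on C9 and a methyl group sits on C3, while an acetyl group sits on C7 and C5 carries a hydrogen. Two bonds form, C1-C5 and C3-C7, and they close a ring of six atoms in the product. C9-C6 rises to a double bond, C1-C9 and C6-C3 drop to single bonds, and the triple bond C5-C7 becomes a double bond.

The forecaster reasoned that the methoxy group on C9 would make C1 the most nucleophilic site. It reasoned that the acetyl group on C7 would make C5 the electrophilic end. The forecaster concluded that the pairing of C1 with C5 and of C3 with C7 would join the strongest donor end to the strongest acceptor end. From this it expected C1-C5 to be well advanced at the transition state. It expected C3-C7 to trail well behind. The forecaster thought that substituents on both C3 and C7 would hold that second bond back further.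

For the barrier, the forecaster expected a small frontier orbital gap to lower the climb. It judged alkynes to be somewhat less willing partners than alkenes. It thought that the methyl group on C3 would add a little hindrance. It inferred a figure for the barrier from these three considerations. The forecaster concluded that the transition state would lie early, since the dominant bond would form while the second stayed long and the pi systems were only partly disrupted.

The calculation can now be taken in the same order, beginning with the energy. Unless something else is named, barriers are counted from the separated molecules and given in electronic energy, in the gas phase, at ωB97M-V/def2-TZVP//B3LYP-D3(BJ)/def2-SVP. It helps to state at the outset what the two partners spend and what they recover at the saddle point. The 12.2 kcal/mol of electronic energy to distort partner A, the 12.5 kcal/mol of electronic energy to distort partner B and the electronic interaction energy of -16.4 kcal/mol between them add up to the barrier of 8.3 kcal/mol in electronic energy above the separated molecules at B3LYP-D3(BJ)/def2-SVP in the gas phase. The electronic distortion energy of partner A at B3LYP-D3(BJ)/def2-SVP in the gas phase, 12.2 kcal/mol, and that of partner B, 12.5 kcal/mol, are about the same. The calculation then arrives at a barrier of 17.3 kcal/mol at ωB97M-V/def2-TZVP//B3LYP-D3(BJ)/def2-SVP in the gas phase, in electronic energy, above the separated molecules. The blind forecast of 16.5 kcal/mol for the barrier in electronic energy above the separated molecules at ωB97M-V/def2-TZVP//B3LYP-D3(BJ)/def2-SVP in the gas phase proved 0.8 kcal/mol too low, which counts as a hit. The step as drawn comes with a reaction energy of -66.8 kcal/mol at ωB97M-V/def2-TZVP//B3LYP-D3(BJ)/def2-SVP in the gas phase, in electronic energy, between the separate, relaxed molecules of the two sides.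

The geometry is the next question, taken one forming bond at a time. The new ring ends up with C1-C5 measuring 1.50 Å at the product end of the path and C3-C7 measuring 1.51 Å. The optimised structure of the saddle point has C1-C5 measuring 2.00 Å at the transition state. The forecast of 2.08 Å for C1-C5 proved 0.08 Å too long, which counts as a hit. The other new bond shows C3-C7 measuring 2.86 Å. The forecast of 2.62 Å for C3-C7 proved 0.24 Å too short.

Lengths describe only part of the electronic change, and the remaining description needs its own convention. Bond orders are Wiberg bond orders in the IAO basis and charges are IAO charges, at B3LYP-D3(BJ)/def2-SVP. Between the two partners, partner A has given up 0.26 e of charge at the transition state, and partner B has taken up 0.26 e of charge at the transition state. The forming bonds appear in this description as C1-C5 with a bond order of 0.46 at the transition state and C3-C7 with a bond order of 0.10. Within the ring framework the calculation has C9-C6 with a bond order of 1.22, C1-C9 with a bond order of 1.37 and C6-C3 with a bond order of 1.67. The former triple bond stands as C5-C7 with a bond order of 2.39.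

The remaining question is where on the path this structure lies. Along the path the bonds change in one stage. C1-C5 has covered 44% of the way to its product bond order at the transition state, and C3-C7 has covered 10% of the way to its product bond order. The two forming bonds have made 27% of their change in bond order on average. The blind forecast that the transition state would be early holds: this is an early transition state.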